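Five atoms make up the ring in which the bonds change at the saddle point of `C[Si](C)(C)[N:8]=[N+:4]=[N-:9].COC(=O)O[CH:1]=[CH2:2]>>COC(=O)O[C@H:1]1[N:8]([Si](C)(C)C)[N:4]=[N:9][CH2:2]1`: N8, N4, N9, C2 and C1. As drawn, from left to right, this step is a 1,3-dipolar cycloaddition of an azide to an alkene. What must be known before any number? First, which atoms join. N8, the nitrogen that carries the trimethylsilyl group, meets C1, the alkene carbon that bears the carbonate oxygen, and the N8-C1 bond forms. N9, the terminal nitrogen, meets C2, the methylene end, and the N9-C2 bond forms. The C1-C2 bond drops to a single bond, and the N8-N4 bond drops to a single bond. Second, where the structures come from. The saddle point and the minima on both sides were optimised at B3LYP-D3(BJ)/def2-SVP, and each other level here is a single point on those geometries. How high is the barrier at each level, and how far does each level stand from the geometry's own?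

A sceptic fixes the convention before trusting anything: unless something else is named, an energy here is an electronic energy at B3LYP-D3(BJ)/def2-SVP in the gas phase and a barrier is counted from the separated molecules. Now each move away from that level, one at a time. For the first single point, in electronic energy in the gas phase, the change from B3LYP-D3(BJ)/def2-SVP to B3LYP/6-31G(d)//B3LYP-D3(BJ)/def2-SVP raises the barrier, counted from the separated molecules, by 7.6 kcal/mol. For the second, in electronic energy in the gas phase, the change from B3LYP-D3(BJ)/def2-SVP to B3LYP-D3(BJ)/def2-TZVP//B3LYP-D3(BJ)/def2-SVP raises the barrier, counted from the separated molecules, by 5.4 kcal/mol. The third single point is a separate question, and here in electronic energy in the gas phase, the change from B3LYP-D3(BJ)/def2-SVP to M06-2X/6-31G(d)//B3LYP-D3(BJ)/def2-SVP raises the barrier, counted from the separated molecules, by 2.5 kcal/mol. For the fourth, in electronic energy in the gas phase, the change from B3LYP-D3(BJ)/def2-SVP to PBE0-D3(BJ)/def2-TZVP//B3LYP-D3(BJ)/def2-SVP raises the barrier, counted from the separated molecules, by 4.3 kcal/mol. The fifth remains to be asked, and in electronic energy in the gas phase, the change from B3LYP-D3(BJ)/def2-SVP to ωB97X-D/def2-SVP//B3LYP-D3(BJ)/def2-SVP raises the barrier, counted from the separated molecules, by 4.3 kcal/mol.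

A shift alone leaves the reader with a difference. What are the barriers themselves? Beginning from the geometry's own level and then in the same order, on the geometries optimised at B3LYP-D3(BJ)/def2-SVP, the saddle point's and those of the minima on both sides, the barrier in electronic energy above the separated molecules in the gas phase comes to 14.0 kcal/mol at B3LYP-D3(BJ)/def2-SVP, 21.6 kcal/mol at B3LYP/6-31G(d), 19.4 kcal/mol at B3LYP-D3(BJ)/def2-TZVP, 16.5 kcal/mol at M06-2X/6-31G(d), 18.3 kcal/mol at PBE0-D3(BJ)/def2-TZVP and 18.3 kcal/mol at ωB97X-D/def2-SVP.

One question is still open: how far do the two sides of the step lie apart in energy, level by level? The geometry's own level comes first, with a -27.3 kcal/mol reaction energy in electronic energy between the separate, relaxed molecules of the two sides at B3LYP-D3(BJ)/def2-SVP in the gas phase. Then stands a -20.9 kcal/mol reaction energy in electronic energy between the separate, relaxed molecules of the two sides at B3LYP/6-31G(d)//B3LYP-D3(BJ)/def2-SVP in the gas phase. The next single point brings a -20.1 kcal/mol reaction energy in electronic energy between the separate, relaxed molecules of the two sides at B3LYP-D3(BJ)/def2-TZVP//B3LYP-D3(BJ)/def2-SVP in the gas phase. After that comes a -35.0 kcal/mol reaction energy in electronic energy between the separate, relaxed molecules of the two sides at M06-2X/6-31G(d)//B3LYP-D3(BJ)/def2-SVP in the gas phase. The calculation then gives a -28.7 kcal/mol reaction energy in electronic energy between the separate, relaxed molecules of the two sides at PBE0-D3(BJ)/def2-TZVP//B3LYP-D3(BJ)/def2-SVP in the gas phase. The remaining level brings a -33.3 kcal/mol reaction energy in electronic energy between the separate, relaxed molecules of the two sides at ωB97X-D/def2-SVP//B3LYP-D3(BJ)/def2-SVP in the gas phase.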